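`Fc1cccc([C:2]2=[C:5](C(F)(F)F)[C@@H:8]3CC[C@H:4]2[C:9]3=[O:1])c1`

Let us take the drawing slowly, starting with what sits around the reacting atoms. C9 carries O1 as a carbonyl group, and it is bonded to C4 and to C8. Each of these two carbons bears one hydrogen. C4 has C2 as its neighbour, and C2 carries the fluorophenyl group. C8 has C5 as its neighbour, and C5 carries the trifluoromethyl group. C2 and C5 are joined by a double bond. A chain of two methylene carbons links C4 and C8 on the other side, so C9 is a one-atom bridge between C4 and C8.

On the board, then, we write the step: `Fc1cccc([C:2]2=[C:5](C(F)(F)F)[C@@H:8]3CC[C@H:4]2[C:9]3=[O:1])c1>>[O+:1]#[C-:9].Fc1cccc([C:2]2=[CH:4]CC[CH:8]=[C:5]2C(F)(F)F)c1`

As drawn, from left to right, this step is a cheletropic loss of carbon monoxide from a cyclic ketone to a diene.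

For all that we say on the bonds of this step, bond orders are Wiberg bond orders in the IAO basis and charges are IAO charges.

Now we go through the changes with the marker in hand. C4-C9 and C8-C9 break, and this releases C9 with O1 as carbon monoxide. C9-O1 ends up as the triple bond of that molecule. C4-C2 rises to a double bond, C5-C8 rises to a double bond, and C2-C5 drops to a single bond. What stays behind is a six-membered ring with two double bonds, and the fluorophenyl group and the trifluoromethyl group stand on neighbouring carbons of its diene.

From the structures alone, one would expect a low barrier, with free carbon monoxide and the conjugated diene as strong driving forces. The forecaster reasoned that breaking C4-C9 should develop allylic character across C4, C2 and C5, and mistakenly took the aryl group on C2 to be able to delocalise the developing electron density, which sits on the ends of that allyl unit and not on its middle carbon, C2. On the same reasoning, the forecaster thought, probably wrongly, that breaking C8-C9 would place the stabilisation on the trifluoromethyl side, which it judged the weaker partner (that cleavage in fact puts the aryl group on an end of the allyl unit). It expected C4-C9 to change before C8-C9. It also expected a single transition state with no intermediate between the two ends of the path. The forecaster concluded that a strongly exothermic step with a low barrier should have an early transition state.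

So we have questions to put to the calculation. How high is the top of the path, where does it lie, and do the two bonds to C9 move one after the other?

Before any energy goes on the board, we fix one convention: energies are given in electronic energy at B3LYP-D3(BJ)/def2-SVP in the gas phase, unless something else is named, and a barrier is counted from the minimum at the reactant end of the path.

Let us walk up the path with our eyes on C4-C9 and C8-C9, the two bonds that hold C9 in the ring. 27% into the stretch of the path in which the bonds change, the electronic energy at B3LYP-D3(BJ)/def2-SVP in the gas phase stands at 26.6 kcal/mol above the minimum at the reactant end of the path; C4-C9 is 1.83 Å long (bond order 0.69), C8-C9 is 1.89 Å long (0.65).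

Where does the top of the path lie? The transition state lies at 49% of the stretch of the path in which the bonds change. As for its position along the reaction, the blind forecast that the transition state would be early does not hold: judged by how far the bond changes have come, the transition state is central.

For the height of this saddle point, the calculation gives a barrier in electronic energy above the minimum at the reactant end of the path at B3LYP-D3(BJ)/def2-SVP in the gas phase that comes to 35.2 kcal/mol. Right beside it we write a barrier in electronic energy above the minimum at the reactant end of the path at ωB97M-V/def2-TZVP//B3LYP-D3(BJ)/def2-SVP in the gas phase that comes to 37.8 kcal/mol. The blind forecast of 16.0 kcal/mol for the barrier in electronic energy above the minimum at the reactant end of the path at B3LYP-D3(BJ)/def2-SVP in the gas phase came out 19.2 kcal/mol too low.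

Now the two bonds to C9, each taken on its own, and the point on the path where each has gone through the middle of its change. C8-C9 reaches half of its change at 43% of the stretch of the path in which the bonds change, and C4-C9 reaches half of its change at 45% of that stretch. At the top we compare them once more: at the transition state, C8-C9 and C4-C9 are about equally far along. The blind forecast that C4-C9 would change before C8-C9 along the path does not hold: along the path C8-C9 and C4-C9 change together.

And what of the shape of the whole path, seen from one end to the other? The forecast that the path would run in one stage holds: the path runs in one stage.

We go on past the saddle point, with the marker on the same two bonds, and look at how C9 stands towards C4 and C8 there. 98% into the stretch of the path in which the bonds change, the electronic energy at B3LYP-D3(BJ)/def2-SVP in the gas phase stands at 20.2 kcal/mol above the minimum at the reactant end of the path; C4-C9 is 2.62 Å long (bond order 0.06), C8-C9 is 2.64 Å long (0.05). At 98% of that stretch the path is not yet at its end: the energy there lies 11.8 kcal/mol above the minimum at the product end of the path. For the whole step the calculation gives a reaction energy in electronic energy between the minima at the two ends of the path at B3LYP-D3(BJ)/def2-SVP in the gas phase that comes to 8.4 kcal/mol. The forecaster's guess of a strongly exothermic step does not hold at this level: between these two minima the step is uphill.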